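The bonds to be made can be read from the reaction as drawn, `c1coc(/[CH:6]=[CH:9]/CCC/[CH:5]=[CH:4]/[CH:8]=[CH2:2])n1>>c1coc([C@H:6]2[CH2:2][CH:8]=[CH:4][C@H:5]3CCC[C@@H:9]32)n1`: C2-C6 and C5-C9 form. C6-C9 drops to a single bond, as do C2-C8 and C4-C5, while C8-C4 rises to a double bond. The four carbons C5, C4, C8 and C2 make up the diene, with C2 as its methylene end. C6 and C9 make up the alkene, and C6 carries the oxazole ring. Three methylene groups link C5 to C9, so the product has a five-membered ring beside the new six-membered ring. As drawn, from left to right, this step is an intramolecular Diels-Alder reaction.

The saddle point and the minima on both sides were optimised at B3LYP-D3(BJ)/def2-SVP, in the gas phase, and the ring fusion at the saddle point is trans. How high is the barrier on these geometries, what is the reaction energy, and how far do both numbers differ from one level to another? What follows is electronic energy at B3LYP-D3(BJ)/def2-SVP in the gas phase, with each barrier counted from the reactant at its lowest located minimum, wherever nothing else is named. For the geometry's own level, the calculation gives a 22.9 kcal/mol barrier at B3LYP-D3(BJ)/def2-SVP in the gas phase, in electronic energy, above the reactant at its lowest located minimum. The same step carries a reaction energy of -28.1 kcal/mol at B3LYP-D3(BJ)/def2-SVP in the gas phase, in electronic energy, between the reactant and the product, each at its lowest located minimum.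

The next level is a single point on those geometries. Its energies give a 24.7 kcal/mol barrier at M06-2X/6-31G(d)//B3LYP-D3(BJ)/def2-SVP in the gas phase, in electronic energy, above the reactant at its lowest located minimum. For the whole step, this single point yields a reaction energy of -35.0 kcal/mol at M06-2X/6-31G(d)//B3LYP-D3(BJ)/def2-SVP in the gas phase, in electronic energy, between the reactant and the product, each at its lowest located minimum. Set against the geometry's own level, going from B3LYP-D3(BJ)/def2-SVP to M06-2X/6-31G(d)//B3LYP-D3(BJ)/def2-SVP, in electronic energy in the gas phase, raises the barrier, counted from the reactant at its lowest located minimum, by 1.8 kcal/mol.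

The remaining level is again a single point on the same structures. Here the saddle point stands at a 25.7 kcal/mol barrier at ωB97X-D/def2-SVP//B3LYP-D3(BJ)/def2-SVP in the gas phase, in electronic energy, above the reactant at its lowest located minimum. The step as a whole comes out with a reaction energy of -37.7 kcal/mol at ωB97X-D/def2-SVP//B3LYP-D3(BJ)/def2-SVP in the gas phase, in electronic energy, between the reactant and the product, each at its lowest located minimum. Against the geometry's own level once more, going from B3LYP-D3(BJ)/def2-SVP to ωB97X-D/def2-SVP//B3LYP-D3(BJ)/def2-SVP, in electronic energy in the gas phase, raises the barrier, counted from the reactant at its lowest located minimum, by 2.8 kcal/mol.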